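Question: in the step `C[C:8]1(O)C[C:5]1(NN)[OH:2].[CH2:6]=[CH2:1]>>C[C:8](O)(C[C:5](NN)=[O:2])[CH2:1][CH3:6]`, which bonds change, what sits at the reacting atoms, and how far does the barrier of this step differ between two kinds of calculation?

Answer: the bonds to be made are C6-H2 and C8-C1, and the bonds to be broken are O2-H2 and C8-C5. What is called its class here: steps of two public data sets, computed anew, whose bonds form, break and change in order between the same elements and in the same pattern as this one's.

One reactant, `C[C:8]1(O)C[C:5]1([OH:2])NN`, is a cyclopropane. Its three-membered ring consists of C8, C5 and one unlabelled methylene carbon. C8 carries a methyl group and a hydroxyl group. C5 carries a hydrazinyl group, attached through nitrogen, and the hydroxyl group made up of O2 and H2. The other reactant, `[CH2:6]=[CH2:1]`, is ethene: C1 and C6 are the two methylene ends of its double bond, and neither bears a substituent. Neither reactant carries a formal charge.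

The ring bond C8-C5 joins the two substituted carbons, so breaking it opens the three-membered ring. C8 takes C1 as a new partner, and the hydroxyl hydrogen H2 leaves O2 and ends on C6. At the saddle point the reacting atoms O2, H2, C6, C1, C8 and C5 form a ring of six atoms.

The product is the open-chain hydrazide `[CH3:6][CH2:1][C:8](C)(O)C[C:5](=[O:2])NN`. C5-O2 rises to a double bond, and C1-C6 drops to a single bond. C8 keeps its methyl and hydroxyl groups and now bears an ethyl group, attached through C1, whose terminal methyl carbon C6 holds the former H2. The former ring methylene now links C8 to the carbonyl carbon C5.

Gas phase, electronic energies, barriers from the separated molecules; the geometries come from B3LYP-D3(BJ)/def2-SVP. From B3LYP/def2-SVP to B3LYP-D3(BJ)/def2-SVP this step's barrier goes from 36.0 kcal/mol to 28.4 kcal/mol: by -7.6 kcal/mol. That move has a median of -6.6 kcal/mol in its class (68 steps computed alike) and runs from -8.1 kcal/mol to -5.6 kcal/mol in eight of ten: this step lies inside that span. In eight of ten or more of these steps the class's median, added to the barrier at B3LYP/def2-SVP, gave the barrier at B3LYP-D3(BJ)/def2-SVP to within 1.5 kcal/mol: on a next step of the class computed alike allow for that much. On this step itself 36.0 kcal/mol with the median added gives 29.4 kcal/mol, 1.0 kcal/mol from the 28.4 kcal/mol at B3LYP-D3(BJ)/def2-SVP: within that allowance; without the median added the miss is 7.6 kcal/mol; this step is itself among the 68 steps counted.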